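What bonds change in the step `C/[N+:8]([CH2-:6])=[CH:1]/[C:3](C)=O.COCC[C:5]#[CH:9]>>COCC[C:5]1=[CH:9][CH2:6][N:8](C)[C@H:1]1[C:3](C)=O`, and how high is its barrier?

In `C/[N+:8]([CH2-:6])=[CH:1]/[C:3](C)=O`, C1 carries a hydrogen and an acetyl group whose carbonyl carbon is C3, and it is doubly bonded to N8. N8 carries a methyl group and the formal positive charge, and C6, the methylene end on N8, carries the formal negative charge. In `COCC[C:5]#[CH:9]`, C9 is the terminal alkyne carbon and carries a hydrogen, while C5 carries a chain of two methylene groups ending in a methoxy group.

The step drawn here, read from left to right, is a 1,3-dipolar cycloaddition of an azomethine ylide to an alkyne.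

Two bonds form: C1-C5 joins the carbon bearing the acetyl group to the carbon bearing the chain, and C6-C9 joins the methylene end to the terminal alkyne carbon. The triple bond C5-C9 drops to a double bond, and the double bond C1-N8 drops to a single bond. The product `COCC[C:5]1=[CH:9][CH2:6][N:8](C)[C@H:1]1[C:3](C)=O` holds a new five-membered ring of C1, C5, C9, C6 and N8, in which C1 is now a stereocentre and N8 is a neutral amine nitrogen.

Both barriers count from the separated molecules, at B3LYP-D3(BJ)/def2-SVP in the gas phase, with geometries and harmonic frequencies of that level; in this class two molecules meet at the saddle point. The energy that vibrations keep at absolute zero, the zero-point energy, differs between starting point and saddle point: that difference is added to the electronic barrier. This step has an electronic barrier of 2.1 kcal/mol; with zero-point energy it stands at 3.7 kcal/mol: a correction of +1.6 kcal/mol. +1.2 kcal/mol is the median correction over 209 of the class's steps, and +0.7 kcal/mol to +1.6 kcal/mol holds four in five of them; the step told here lies at the upper end of that range. Add 1.2 kcal/mol to a further step's electronic barrier to estimate its barrier with zero-point energy; of the class's counted steps at least four in five lay within the margin, 0.5 kcal/mol. Applied here the rule yields 3.3 kcal/mol, the calculation 3.7 kcal/mol; that leaves 0.4 kcal/mol, which is inside the margin.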